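I start with the structures: `c1ccc([C:3]#[N+:8][S-:1])cc1.c1coc([CH:4]=[CH2:7])c1>>c1ccc([C:3]2=[N:8][S:1][CH2:7][C@H:4]2c2ccco2)cc1`. On the left, C3 carries the phenyl ring and is triply bonded to N8. N8 bears the formal positive charge. S1 sits at the end of that chain, bonded only to N8, and bears the formal negative charge. In the partner, C4 carries one hydrogen and the furan ring, attached through the ring carbon next to the oxygen. C7 is a plain methylene end with two hydrogens, doubly bonded to C4. As drawn, from left to right, this step is a 1,3-dipolar cycloaddition of a nitrile sulfide to an alkene.

Now the bonds. As drawn, C3 meets C4 and S1 meets C7, so two bonds form: C3-C4 and S1-C7. I note which end goes where: the carbon with the phenyl ring meets the carbon with the furan ring, and the sulfur meets the methylene end. C4-C7 drops to a single bond. C3-N8 is drawn triple on the left and double on the right. N8 and S1 stay bonded on both sides. The product holds a five-membered ring with one sulfur and one nitrogen in it. The phenyl ring and the furan ring are drawn alike on both sides, and each is a substituent on that new ring. C4 is drawn with one configuration. The right-hand side shows no formal charges.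

That is what the drawing gives. Now I need the calculation, so I fix my terms: unless something else is named, barriers are counted from the complex of the two partners and given in electronic energy, in the gas phase, at B3LYP-D3(BJ)/def2-SVP. By bond order is meant the Wiberg bond order in the IAO basis, by charge the IAO charge.

I walk the path from the reactant end. How far apart are C3 and C4, and S1 and C7, near that end? At 2% of the stretch of the path in which the bonds change, the electronic energy at B3LYP-D3(BJ)/def2-SVP in the gas phase is 6.2 kcal/mol above the complex of the two partners, with C3-C4 at 2.80 Å (bond order 0.03), S1-C7 at 2.90 Å (0.08).

How high is the climb? The calculation gives a barrier of 14.5 kcal/mol at B3LYP-D3(BJ)/def2-SVP in the gas phase, in electronic energy, above the complex of the two partners. Right beside it stands a barrier of 15.7 kcal/mol at ωB97M-V/def2-TZVP//B3LYP-D3(BJ)/def2-SVP in the gas phase, in electronic energy, above the complex of the two partners.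

Where does the transition state lie? The transition state lies at 45% of the stretch of the path in which the bonds change. How far have the bond changes come at that point? Judged by how far the bond changes have come at the transition state, 34% on average (under 40% early, over 60% late), the transition state is early; the per cent of the stretch says where it lies on the way, which is another measure. The path has a single stage.

Then I return to C3-C4 and S1-C7. At 49% of the stretch of the path in which the bonds change, the electronic energy at B3LYP-D3(BJ)/def2-SVP in the gas phase is 14.4 kcal/mol above the complex of the two partners, with C3-C4 at 2.24 Å (bond order 0.32), S1-C7 at 2.48 Å (0.43).

The point at 49% of that stretch is not the path's end: its energy stands 43.8 kcal/mol above the minimum at the product end of the path. In the calculation, the step has a -29.4 kcal/mol reaction energy at B3LYP-D3(BJ)/def2-SVP in the gas phase, in electronic energy, between the minima at the two ends of the path. With the geometries unchanged, a better level, ωB97M-V/def2-TZVP, gives this step a reaction energy of -40.3 kcal/mol.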